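How do I read this step between two ketenes from its drawing, atom by atom?

Start with the groups around the labelled atoms in the reaction as drawn: `COC=[C:9]=[O:6].C[C:7](F)=[C:1]=O>>CO/C=[C:9]1/[O:6][C:1](=O)[C@@:7]1(C)F`. As drawn, from left to right, this step is a [2+2] cycloaddition of two ketenes to a 4-alkylidene beta-lactone (the diketene type). The left-hand molecule, `COC=[C:9]=[O:6]`, has a methoxy group on the carbon next to C9. That carbon also carries one hydrogen and is double-bonded to C9, and C9 is double-bonded to O6. The right-hand molecule, `C[C:7](F)=[C:1]=O`, has a methyl group and a fluorine atom on C7, and C7 is double-bonded to C1. C1 in turn carries a doubly bonded oxygen that has no label. The methoxy group therefore stands one atom away from C9, while the methyl group and the fluorine atom stand directly on C7.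

Two bonds form, and both join the two molecules: C7-C9 links carbon to carbon, and C1-O6 links carbon to oxygen. In the same step, C7-C1 drops to a single bond and C9-O6 drops to a single bond.

The product has one new ring of four atoms. C9 now bears O6 and C7 inside that ring, with its double bond to the methoxy-bearing carbon outside it. C1 is a carbonyl carbon of the ring, bonded to O6 and C7. C7 bears the methyl group, the fluorine atom, C1 and C9, four different groups, and it is drawn as a stereocentre of one configuration.

Geometries from B3LYP-D3(BJ)/def2-SVP; on them electronic energies in the gas phase, barriers from the separated molecules. Between M06-2X/def2-TZVP and ωB97M-V/def2-TZVP this step's barrier moves by -0.8 kcal/mol: from 11.2 kcal/mol to 10.4 kcal/mol. The class's own record, 266 steps computed alike: a median move of -0.9 kcal/mol, eight of ten from -1.8 kcal/mol to -0.3 kcal/mol: this step lies inside that span. In eight of ten or more of these steps the class's median, added to the barrier at M06-2X/def2-TZVP, gave the barrier at ωB97M-V/def2-TZVP to within 0.9 kcal/mol: on a next step of the class computed alike allow for that much. For this step the sum is 10.3 kcal/mol and the barrier at ωB97M-V/def2-TZVP 10.4 kcal/mol: 0.1 kcal/mol apart, within the allowance.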